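The forecaster in this case saw the structures, the two bonds that change, the level, the medium and the question asked; it saw no number of the calculation. The reaction as drawn is `C(CC[N:2](Cc1cc(ccc1)OC)Cc1c2c(n(c1C(=O)O)Cc1ccccc1)cccc2)[CH2:6][Br:9]>>c1cc2c(C[N+:2]3([CH2:6]CCC3)Cc3cc(OC)ccc3)c(n(Cc3ccccc3)c2cc1)C(O)=O.[Br-:9]`. As drawn, the step is a displacement of bromide by an amine of the same chain, which closes a ring. In the reactant N2 is a neutral amine nitrogen. One substituent on N2 is a methoxybenzyl group, a second is an indolylmethyl group whose indole ring carries a carboxylic acid, and the third is the chain that ends in C6 and Br9. The product holds a five-membered ring with a positively charged nitrogen, and bromide stands apart as an anion. The bond N2-C6 forms and C6-Br9 breaks.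

The forecaster reasoned that two neutral groups would become separated charges. In the forecaster's view only the molecule itself could stabilise the developing ion pair in the gas phase, and that should make the transition state late. The tether should lower the barrier relative to a comparable reaction between two molecules, and closure of a five-membered ring was thought to be favourable. The forecaster argued that the two benzylic-type groups on the nitrogen would slow attack slightly. The nearby carboxylic acid might help the departing bromide, while it might also tie up the amine in the reactant and cancel part of that gain. From these effects the forecaster inferred one figure for the barrier. The forecaster pictured the carbon-bromine bond as clearly stretched at the transition state, and it reasoned that the forming nitrogen-carbon bond should be short enough to reflect a late, charge-separated structure.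

Both energies and geometries were produced by a neural network potential named OrbMol v2. The measure is gas-phase free energy (298 K, 1 atm, low modes after Grimme), from the path's first minimum. For this ring closure the calculation gives a 25.1 kcal/mol barrier. The blind guess of 23.0 kcal/mol for the barrier proved 2.1 kcal/mol too low. The step as a whole carries a reaction energy that comes to -4.6 kcal/mol from one end of the path to the other, the products staying together as an ion pair. The path started from a single initial conformer.

Now the two changing bonds. Bond orders are of Wiberg's kind, by GFN2-xTB. The optimised structure shows N2-C6 with a bond order of 0.31 at the saddle point and C6-Br9 with a bond order of 0.56. On the forming side, the calculation places N2-C6 measuring 1.52 Å at the path's end beside N2-C6 at 2.07 Å at the saddle point. The forecast of 2.10 Å for N2-C6 turned out 0.03 Å too long. On the leaving side, the computed geometries show C6-Br9 at 1.95 Å at the reactant end and C6-Br9 measuring 2.48 Å in the transition structure. The guess of 2.50 Å for C6-Br9 proved 0.02 Å too long. The potential imitates ωB97M-V/def2-TZVPD.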